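`N[O:4][C@@H:7](N)[C:1](N)(N)[NH2:9]`

Start with the drawing. C7 carries one hydrogen, one amino group and O4. O4 carries an amino group of its own, so the oxygen sits between C7 and a nitrogen. C1 stands next to C7 and carries three amino groups and no hydrogen. One of those three is N9. The reaction as drawn: `N[O:4][C@@H:7](N)[C:1](N)(N)[NH2:9]>>N[O:4][C:1](N)(N)[CH:7](N)[NH2:9]`. I read the right side. O4, still with its amino group, now stands on C1. N9 now stands on C7. C1 keeps its two other amino groups, and C7 keeps its hydrogen and its original amino group. The carbon-carbon bond stays in place. Both carbons keep four neighbours. So the two groups trade places across that bond.

I write the changes down. C7-N9 forms. C1-O4 forms. C7-O4 breaks. C1-N9 breaks. That makes two bonds that form and two that break. The reacting atoms C7, O4, C1 and N9 form a ring of four atoms at the transition state. I take what is open one question at a time, walking from the reactant end to the product end.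

I fix my terms now. What follows is electronic energy at B3LYP-D3(BJ)/def2-SVP in the gas phase wherever nothing else is named, with each barrier counted from the minimum at the reactant end of the path. Bond orders are Wiberg bond orders in the IAO basis and charges are IAO charges.

I look at C7-O4 and C1-N9 now, the two bonds that break. At 2% of the stretch of the path in which the bonds change the electronic energy at B3LYP-D3(BJ)/def2-SVP in the gas phase is 20.1 kcal/mol above the minimum at the reactant end of the path, with C7-N9 at 2.39 Å (bond order 0.02), C1-O4 at 2.45 Å (0.02), C7-O4 at 1.58 Å (0.80), C1-N9 at 1.64 Å (0.90).

How high does the path go? The calculation gives a 75.1 kcal/mol barrier in electronic energy above the minimum at the reactant end of the path at B3LYP-D3(BJ)/def2-SVP in the gas phase. Beside it stands an 86.2 kcal/mol barrier in electronic energy above the minimum at the reactant end of the path at ωB97M-V/def2-TZVP//B3LYP-D3(BJ)/def2-SVP in the gas phase.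

Where does the transition state lie? The transition state lies at 47% of the stretch of the path in which the bonds change. How far have the bond changes come there? Judged by how far the bond changes have come at the transition state, 47% on average (under 40% early, over 60% late), the transition state is central; the per cent of the stretch says where it lies on the way, which is another measure.

The path runs in one stage. Do the four bonds change together or one after the other? Along the path C7-N9 lags behind C7-O4. And the two bonds at O4? Along the path C7-O4 changes before C1-O4. And the two bonds at C1? Along the path C1-O4 lags behind C1-N9.

Where on the way is each bond half changed? C7-O4 is half changed at 35% of the stretch of the path in which the bonds change, and C1-N9 is half changed at 35% of that stretch. For the two new bonds, C7-N9 is half changed at 58% of that stretch, and C1-O4 is half changed at 71% of that stretch.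

I turn to C7-N9 and C1-O4, the two bonds that form. At 75% of the stretch of the path in which the bonds change the electronic energy at B3LYP-D3(BJ)/def2-SVP in the gas phase is 40.7 kcal/mol above the minimum at the reactant end of the path, with C7-N9 at 1.74 Å (bond order 0.83), C1-O4 at 2.01 Å (0.49), C7-O4 at 2.41 Å (0.02), C1-N9 at 2.42 Å (0.04).

At 75% of that stretch the path is not yet at its end: the energy there lies 43.4 kcal/mol above the minimum at the product end of the path. The step has a reaction energy of -2.7 kcal/mol in electronic energy between the minima at the two ends of the path at B3LYP-D3(BJ)/def2-SVP in the gas phase.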